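`CS[C:4](=[S:3])[O:7][C:1]1(C(F)(F)F)CCC[CH2:9]1`

A trifluoromethyl group and the oxygen O7 sit on C1, and the neighbouring ring methylene C9 carries H9: `CS[C:4](=[S:3])[O:7][C:1]1(C(F)(F)F)CCC[CH2:9]1>>CS[C:4]([SH:3])=[O:7].FC(F)(F)[C:1]1=[CH:9]CCC1`. As drawn, from left to right, this step is a Chugaev elimination. The reactant `CS[C:4](=[S:3])[O:7][C:1]1(C(F)(F)F)CCC[CH2:9]1` is built on a five-membered carbon ring. It is a dithiocarbonate ester: O7 links the ring to C4, and C4 also bears a methylsulfanyl group and a doubly bonded sulfur, S3. C1 itself carries no hydrogen, and its ring neighbours are C9 and a further methylene. Two molecules stand on the product side. One is `CS[C:4](=[O:7])[SH:3]`, in which C4 keeps its methylsulfanyl group and is joined to O7 by a double bond and to S3 by a single bond, with the former H9 now on S3. The other is `FC(F)(F)[C:1]1=[CH:9]CCC1`, a cyclopentene whose alkene carbons are C1, still bearing the trifluoromethyl group, and C9. The new bond is H9-S3, while H9-C9 and C1-O7 break. H9 passes from C9 to S3. C9-C1 rises to a double bond, O7-C4 rises to a double bond, and C4-S3 drops to a single bond. At the transition state the reacting atoms form a ring of six atoms. Reaction energies are differences between the separate, relaxed molecules of the two sides; the two levels differ in how the energy is computed, not in the structures: the geometries are those of B3LYP-D3(BJ)/def2-SVP; the energies are electronic, in the gas phase. The reaction energy of this step is 9.1 kcal/mol at M06-2X/def2-TZVP, 7.9 kcal/mol at ωB97M-V/def2-TZVP; that is a shift of -1.2 kcal/mol. Within the class, over 224 counted steps, the median shift is -0.8 kcal/mol, with eight of ten between -1.3 kcal/mol and -0.3 kcal/mol; among those counted, this step lies inside that span. For a further step in this class, take 0.8 kcal/mol off the value at M06-2X/def2-TZVP, and the result estimates that step's reaction energy at ωB97M-V/def2-TZVP; 0.5 kcal/mol is the margin, that span's farthest reach from its median; it is the shift's spread that the margin measures: how near either level comes to the true value is another matter; the margin, 0.5 kcal/mol, is more than half of the median's 0.8 kcal/mol: the rule tells which way the reaction energy shifts rather than by how much. For this step the rule yields 9.1 kcal/mol less 0.8 kcal/mol, that is 8.3 kcal/mol; the value computed at ωB97M-V/def2-TZVP is 7.9 kcal/mol; the difference, 0.4 kcal/mol, is inside the margin; taken over unchanged, the value at M06-2X/def2-TZVP would lie 1.2 kcal/mol from the one at ωB97M-V/def2-TZVP.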